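Let's begin with what the forecaster had in front of it: the drawn structures, the bonds that change, the level and the medium. What was hidden? Every number of the calculation. You start from the same view, so take the step as drawn: `c1(-c2ccc3c(c2)OC[C@@H]([C@H]3O)Cc2ccccc2)cccc(F)c1[C@]([O-:7])([NH+:6]1CCCC1)OCC(F)(F)F.[O:10]=[c:2]1[nH:5]cccc1>>[OH:7][C@@](OCC(F)(F)F)(c1c(cccc1F)-c1cc2OC[C@H](Cc3ccccc3)[C@@H](O)c2cc1)[N:6]1CCCC1.c1ccc[n:5][c:2]1[OH:10]`

In kind, the step is a proton relay through 2-pyridone which converts a zwitterionic tetrahedral adduct into the neutral one.

Read the labels with me. In the substrate O7 bears the negative charge and N6 bears the positive one, and H6 is bonded to N6. In the pyridone H5 is bonded to N5, and O10 is bonded to C2. Two bonds form, O7-H5 and H6-O10. Two break, N6-H6 and N5-H5.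

What would you forecast from that view? The forecaster reasoned that the pyridone would act as a shuttle with two ends. It reasoned that the separated charges of the substrate would be poorly supported. The reactant should be a shallow minimum of high energy, and the neutralisation should release plenty of energy. The forecaster concluded that the barrier would come early. It expected the heavy atoms to move little. Zero-point loss in the two stretching modes should trim the barrier further.

How should the two protons share the work? The forecaster expected the charge on O7 to pull H5 across first. H6 should stay mainly on N6 until O10 gained anionic character. At the saddle point H5 should be largely delivered to O7 with some stretch left. H6 should belong mainly to N6, with a short, strong contact to O10.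

Now you turn to the calculation. Gas-phase free energy (low modes after Grimme, 298 K, 1 atm) is meant, counted from the starting minimum, where nothing else is named; at the reactant end the molecules lie together as one complex. Both energies and geometries were obtained with a neural network potential named OrbMol v2.

How high is the barrier? The calculation gives a barrier that comes to 1.7 kcal/mol. The blind forecast of 3.0 kcal/mol for the barrier lies 1.3 kcal/mol over the calculated value. One initial conformer lies behind the barrier.

What about the two bonds that break? On the reactant side you find an N5-H5 distance of 1.05 Å at the reactant end and an N6-H6 distance of 1.04 Å at the path's start. The saddle point shows N5-H5 at 1.35 Å at the saddle and an N6-H6 distance of 1.10 Å at the transition state. Bond orders are of Wiberg's kind, taken from GFN2-xTB. Beside those lengths stand an N5-H5 bond order of 0.35 at the saddle and an N6-H6 bond order of 0.70. In the pyridone you see an O10-C2 bond order of 1.37.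

And the two bonds that form? On the product side you read an O7-H5 distance of 0.99 Å at the product end of the path and an H6-O10 distance of 1.00 Å at the path's product end. The transition state has an O7-H5 bond order of 0.51 at the saddle with O7-H5 at 1.14 Å at the saddle. The forecast of 1.15 Å for O7-H5 is 0.01 Å longer than the calculated value. Over at the pyridone oxygen, the same structure has an H6-O10 bond order of 0.19 with H6-O10 of length 1.50 Å at the saddle point. The forecast of 1.48 Å for H6-O10 is 0.02 Å shorter than the calculated value. The potential imitates ωB97M-V in def2-TZVPD. To agree with DFT on similar steps, the energy of the saddle point was lowered by three tenths of a kcal/mol.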